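Student: When somebody quotes "the barrier" of a ring opening, which number do they mean, and how many numbers are there?

Tutor: Let us take one case and start from the drawing, before any energy. The step as drawn is `C[C@@:3]1(C(F)F)[CH:6]=[CH:8][C:9]1=O>>C/[C:3](C(F)F)=[CH:6]/[CH:8]=[C:9]=O`. The reactant is drawn with a four-membered ring made of carbons alone. C3 carries a methyl group and a difluoromethyl group. Its neighbour C9 is the carbonyl carbon, with the oxygen double-bonded to it. C6 and C8 carry one hydrogen each and share the ring's double bond; C6 sits next to C3, and C8 next to C9.

Now compare the two sides of the arrow. C9-C3 breaks, and the ring is gone on the right. C8-C6 drops to a single bond. C6-C3 rises to a double bond, and C9-C8 rises to a double bond, which leaves C9 on the right with double bonds to C8 and to the oxygen. The methyl and difluoromethyl groups stay on C3 throughout.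

As drawn, from left to right, this step is an electrocyclic ring opening of a cyclobutenone to a vinylketene.

So three questions are open. How high is the saddle point between these two ends? Does that height stay put when the same geometries are evaluated by other methods? And where does the path end, relative to its start?

A barrier is a difference between two energies, and one saddle point can carry several such numbers, all correct. To begin, we fix one convention. What follows is electronic energy at ωB97M-V/def2-TZVP on geometries from B3LYP-D3(BJ)/def2-SVP in the gas phase wherever nothing else is named, with each barrier counted from the reactant at its lowest located minimum. The ring opening has a barrier in electronic energy above the reactant at its lowest located minimum at ωB97M-V/def2-TZVP//B3LYP-D3(BJ)/def2-SVP in the gas phase that comes to 27.7 kcal/mol.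

Now hold the geometries still and exchange only the way their energies are evaluated. On the geometries optimised at B3LYP-D3(BJ)/def2-SVP, the saddle point's and those of the minima on both sides, the barrier in electronic energy above the reactant at its lowest located minimum in the gas phase comes to 24.6 kcal/mol at B3LYP-D3(BJ)/def2-SVP, 22.7 kcal/mol at B3LYP-D3(BJ)/def2-TZVP, 27.4 kcal/mol at M06-2X/6-311+G(d,p), 27.4 kcal/mol at PBE0-D3(BJ)/def2-SVP and 27.7 kcal/mol at ωB97M-V/def2-TZVP.

Next, measure three of these against the level that produced the geometries. For the first of them, set against B3LYP-D3(BJ)/def2-SVP, B3LYP-D3(BJ)/def2-TZVP//B3LYP-D3(BJ)/def2-SVP lowers the barrier, counted from the reactant at its lowest located minimum, by 1.9 kcal/mol, both in electronic energy in the gas phase. For the second, set against B3LYP-D3(BJ)/def2-SVP, M06-2X/6-311+G(d,p)//B3LYP-D3(BJ)/def2-SVP raises the barrier, counted from the reactant at its lowest located minimum, by 2.8 kcal/mol, both in electronic energy in the gas phase. For the third, set against B3LYP-D3(BJ)/def2-SVP, PBE0-D3(BJ)/def2-SVP//B3LYP-D3(BJ)/def2-SVP raises the barrier, counted from the reactant at its lowest located minimum, by 2.8 kcal/mol, both in electronic energy in the gas phase.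

What remains is the far end of the path. The ring opening shows a reaction energy in electronic energy between the minima at the two ends of the path at B3LYP-D3(BJ)/def2-SVP in the gas phase that comes to -5.0 kcal/mol. The calculation also gives a reaction energy in electronic energy between the minima at the two ends of the path at ωB97M-V/def2-TZVP//B3LYP-D3(BJ)/def2-SVP in the gas phase that comes to -1.8 kcal/mol.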